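Start where the forecaster started. It had the structures, the list of bonds that change, the level and the medium. It had no number from the calculation: no distance, no energy, no barrier. Here is what it saw: `CC(=O)[C:1]1=[C:6](C(C)(C)C)[O:2][C:5](=[O:10])[C:3]1=[O:4]>>CC(=O)[C:1]([C:6](C(C)(C)C)=[O:2])=[C:3]=[O:4].[C-:5]#[O+:10]`. As drawn, from left to right, this step is a loss of carbon monoxide from a furan-2,3-dione to an alpha-oxoketene.

Read the left side with me. The reactant is a five-membered ring. Its ring atoms are O2, C5, C3, C1 and C6. C1 carries an acetyl group and C6 carries a tert-butyl group. C5 carries O10 as a carbonyl oxygen, and C3 carries O4 the same way. C1 and C6 share the ring's double bond.

Which bonds must go? O2-C5 breaks and C5-C3 breaks, so C5 leaves the ring with O10 as carbon monoxide. What happens to the rest? O2-C6 rises to a double bond, C3-C1 rises to a double bond, C5-O10 rises to a triple bond, and C1-C6 drops to a single bond. On the right you find two molecules: carbon monoxide and an open chain, with the acetyl and tert-butyl groups still in place.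

Now follow the forecaster's reasoning. How weak should those two bonds be? The forecaster reasoned that C5-C3 was weak because it joined two carbonyl carbons. The forecaster thought that O2-C5 was an ester-type bond and that the lone pairs of O2 would push toward C6 to help it break. It pictured O2 starting its new double bond to C6 with C5 still anchored to C3. The forecaster expected both bonds to be stretched at the transition state and expected the carbon-carbon separation to be the shorter.

How far along should the whole change be at the top? The forecaster assumed a strongly exothermic loss of carbon monoxide. It reasoned that this loss would pull the transition state toward the middle of the path. The forecaster concluded that the transition state would be central. The forecaster inferred its barrier from the weak bonds and that same loss of carbon monoxide.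

Now the calculation. What stands at the top of the path? The transition state carries a single imaginary frequency of 216i cm-1. The path runs in one stage.

Begin with the carbon-oxygen bond in the ring. The optimised structures show O2-C5 measuring 1.39 Å at the reactant end of the path and O2-C5 measuring 2.10 Å at the transition state. The forecast of 1.98 Å for O2-C5 was 0.12 Å too short, which counts as a hit.

What about the carbon-carbon bond? The path has C5-C3 measuring 1.55 Å at the reactant end of the path and C5-C3 measuring 2.11 Å at the transition state. The forecast of 1.85 Å for C5-C3 was 0.26 Å too short.

Which motion carries the molecule across the top? Of the stretching of the two breaking bonds in the imaginary mode, O2-C5 makes up 37%.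

To see how far each bond has come, you need a scale. Bond orders are Wiberg bond orders in the IAO basis and charges are IAO charges, at B3LYP-D3(BJ)/def2-SVP. The two bonds that break show a bond order of 0.21 for O2-C5 at the transition state and a bond order of 0.33 for C5-C3. Around them stand a bond order of 1.68 for O2-C6, a bond order of 2.41 for C5-O10 and a bond order of 1.42 for C3-C1. The remaining two complete the set: a bond order of 1.09 for C1-C6 and a bond order of 1.97 for C3-O4.

And the charge on the atoms that lose their bonds to each other? C5 carries a charge of 0.47 e on C5 at the reactant end of the path and a charge of 0.26 e on C5 at the transition state. C3 carries a charge of 0.29 e on C3 at the reactant end of the path and a charge of 0.43 e on C3 at the transition state.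

Put the bond orders on a path from one end to the other. O2-C5 has made 79% of its change in bond order, and C5-C3 has made 63% of its change in bond order. On average the two breaking bonds stand at 71% of their change in bond order. The blind forecast that the transition state would be central does not hold: this is a late transition state.

That leaves the energy, which the structures alone cannot give you. What follows is electronic energy at ωB97X-D/def2-TZVP on geometries from B3LYP-D3(BJ)/def2-SVP in the gas phase wherever nothing else is named, with each barrier counted from the minimum at the reactant end of the path. Between the two ends of the path the calculation places a reaction energy of 15.1 kcal/mol in electronic energy between the minima at the two ends of the path at ωB97X-D/def2-TZVP//B3LYP-D3(BJ)/def2-SVP in the gas phase. The forecaster's guess of a strongly exothermic loss of carbon monoxide does not hold at this level: the step is uphill in electronic energy. How high is the climb? The step needs a 34.3 kcal/mol barrier in electronic energy above the minimum at the reactant end of the path at ωB97X-D/def2-TZVP//B3LYP-D3(BJ)/def2-SVP in the gas phase. The blind forecast of 28.0 kcal/mol for the barrier in electronic energy above the minimum at the reactant end of the path at ωB97X-D/def2-TZVP//B3LYP-D3(BJ)/def2-SVP in the gas phase was 6.3 kcal/mol too low.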